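The bonds to make and break, by atom label, can be read from this drawing: `Fc1cccc([N:7]=[N+:5]=[N-:2])c1.C[C:8](C)=[CH2:9]>>C[C:8]1(C)[N:2]=[N:5][N:7](c2cccc(F)c2)[CH2:9]1`. The step drawn here, read from left to right, is a 1,3-dipolar cycloaddition of an azide to an alkene. Two bonds form: N7-C9 and N2-C8. No atom leaves either molecule. N7-N5 drops to a single bond, and C9-C8 drops to a single bond. On the left stands an aryl azide, a chain of three nitrogens, N7, N5 and N2. N7 is attached to a benzene ring that carries a fluorine meta to it. As drawn, N5 has the positive formal charge and N2 the negative one. Its partner is isobutene: C9 is a methylene end with two hydrogens, and C8 carries two methyl groups. The new bond N7-C9 joins the nitrogen with the aryl group to that methylene end. The new bond N2-C8 joins the terminal nitrogen to the carbon with the two methyl groups. The product is one molecule, a five-membered ring of three nitrogens and two carbons, with a double bond between N2 and N5 and no formal charges. All energies are electronic energies in the gas phase; by reaction energy is meant the difference between the separate, relaxed molecules of the two sides; both levels are run on one set of geometries, from B3LYP-D3(BJ)/def2-SVP. For this step the calculation gives a reaction energy of -29.4 kcal/mol at B3LYP-D3(BJ)/def2-SVP and of -32.2 kcal/mol at ωB97M-V/def2-TZVP, a shift of -2.8 kcal/mol. Within the class, over 636 counted steps, the median shift is -2.8 kcal/mol and eight of ten fall between -3.9 kcal/mol and -1.6 kcal/mol; this step, one of those counted, lies inside that span. With a further step of this class in hand, the reaction energy at ωB97M-V/def2-TZVP is estimated as the one at B3LYP-D3(BJ)/def2-SVP less 2.8 kcal/mol, usually to within 1.2 kcal/mol, as far as that span reaches from the median; what the margin covers is the shift's spread among the counted steps, not the error of either level. On this step -29.4 kcal/mol less 2.8 kcal/mol gives -32.2 kcal/mol, which is the value computed at ωB97M-V/def2-TZVP to the tenth.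

How often such an estimate holds was counted on some computed cases of the class; for further cases it may hold less often.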